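Look at `N[O:7][C:3](=O)[CH2:1][CH:8]=O` with me and read off what sits around the reacting atoms. C1 is a methylene carbon, and it stands between two carbonyl carbons. One of them is C8, the carbon of an aldehyde group. The other is C3, the carbonyl carbon of an ester group, and the ester oxygen O7 on C3 carries an amino group.

What has to happen to reach `C=C=O` and `NOC=O`? Follow the labels through `N[O:7][C:3](=O)[CH2:1][CH:8]=O>>O=[C:3]=[CH2:1].N[O:7][CH:8]=O`. The bond C1-C8 breaks, and the bond C3-O7 breaks. The bond C8-O7 forms, so the oxygen with its amino group ends up on the former aldehyde carbon. The bond C1-C3 rises to a double bond, and C3 keeps its carbonyl oxygen. How many atoms take part? Four: C1, C3, O7 and C8, and at the saddle point these reacting atoms form a ring of four atoms.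

Now the questions that the drawing leaves open. How high is the barrier of this step? And how much does that number move when the same structures are handed to another level of theory? You need to know how the energies are counted, so take this down: the level is B3LYP-D3(BJ)/def2-SVP in the gas phase and the energies are given in electronic energy, unless something else is named; a barrier is counted from the minimum at the reactant end of the path. The saddle point and the minima on both sides of it were optimised there, and every other level is a single point on those structures.

Start with the geometry's own level, where the calculation gives a 57.3 kcal/mol barrier in electronic energy above the minimum at the reactant end of the path at B3LYP-D3(BJ)/def2-SVP in the gas phase. Next take the same functional and basis set in its other form, for which the calculation gives a 58.5 kcal/mol barrier in electronic energy above the minimum at the reactant end of the path at B3LYP/def2-SVP//B3LYP-D3(BJ)/def2-SVP in the gas phase. Then change functional and basis set alike, and the calculation gives a 60.8 kcal/mol barrier in electronic energy above the minimum at the reactant end of the path at ωB97M-V/def2-TZVP//B3LYP-D3(BJ)/def2-SVP in the gas phase.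

What about the energy between the two ends of the path? At the geometry's own level the calculation gives a reaction energy of 19.0 kcal/mol in electronic energy between the minima at the two ends of the path at B3LYP-D3(BJ)/def2-SVP in the gas phase. The second level gives a reaction energy of 18.4 kcal/mol in electronic energy between the minima at the two ends of the path at B3LYP/def2-SVP//B3LYP-D3(BJ)/def2-SVP in the gas phase. The third gives a reaction energy of 19.6 kcal/mol in electronic energy between the minima at the two ends of the path at ωB97M-V/def2-TZVP//B3LYP-D3(BJ)/def2-SVP in the gas phase.

Now set each barrier against the one you started with. By the calculation, going from B3LYP-D3(BJ)/def2-SVP to B3LYP/def2-SVP//B3LYP-D3(BJ)/def2-SVP, in electronic energy in the gas phase, raises the barrier, counted from the minimum at the reactant end of the path, by 1.2 kcal/mol. And for the other functional, going from B3LYP-D3(BJ)/def2-SVP to ωB97M-V/def2-TZVP//B3LYP-D3(BJ)/def2-SVP, in electronic energy in the gas phase, raises the barrier, counted from the minimum at the reactant end of the path, by 3.5 kcal/mol.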